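How high is the barrier in each of these two molecules, and how far apart do the two values sit? We begin at the board with `n12ccc[c:5]2[c:1](-[c:4]2[c:7]3[cH:8]nn(-c4ccc(F)cc4)c3nc[cH:2]2)[cH:3]nc1`, compound P, where C4-C1 joins a pyrazolopyridine to a pyrrolopyrimidine. Next we draw `[cH:12]1c(ccc2c[cH:15][n:13]([c:9]12)-[c:16]1[c:11]2c(ccc[cH:18]2)cc[cH:17]1)[C@@](O)(c1cncn1C)c1ccccc1`, compound Q, where N13-C16 joins the nitrogen of an indole to a naphthalene carbon beside the ring fusion. OrbMol v2 (a neural network potential) gave both energies and geometries. We see one shared pattern at the moving part: each end of the axis sits in a fused ring system. In each the step is a rotation around the bond between two aromatic rings, by way of the flat form. What differs there is the pair of axis atoms: compound P turns on two carbons, while compound Q turns on a nitrogen and a carbon, with the pyrrole ring of the indole on the nitrogen side. The molecules differ in more than the groups next to the axis. Away from the axis, compound P carries a fluorophenyl group on a pyrazole nitrogen, and compound Q carries, on the benzene ring of its indole, a carbinol carbon with a hydroxyl group, a phenyl ring and a methylimidazole ring. The potential aims to copy ωB97M-V in def2-TZVPD. We take compound P first, marking H8 on the pyrazole carbon bonded to C7. Of the four atoms beside the axis of compound P, C2 bears a hydrogen, C7 belongs to a fused ring, C3 bears a hydrogen and C5 belongs to a fused ring. At the saddle point C7 of compound P faces C3 and C2 faces C5. In the form it leaves the angle between the two ring planes of compound P is about 45°, at the saddle point 0°, in the form it reaches about 45°. Where C7 of compound P passes C3, the nearest approach is H8···H3 at 1.80 Å. The scale is gas-phase electronic energy, from the starting form. We write down a barrier of 6.5 kcal/mol for compound P. One starting conformer of each molecule was followed. End minus start of compound P is 0.0 kcal/mol, too little to call one the lower. We turn to the second drawing, marking H12 on the benzene ring of the indole, H15 on its pyrrole ring and H18 on the naphthalene carbon bonded to C11. Of the four atoms beside the axis of compound Q, C9 belongs to a fused ring, C15 bears a hydrogen, C11 belongs to a fused ring and C17 bears a hydrogen. At the saddle point C9 of compound Q faces C17 and C15 faces C11. The twist about N13-C16 of compound Q is about 65° in the form it leaves, 6° at the saddle and about 65° in the form it reaches. At the saddle point the torsion C9-N13-C16-C11 of compound Q comes to 172°. Where C9 of compound Q passes C17, the nearest approach is H12···H17 at 1.71 Å. Where C15 of compound Q passes C11, H15···H18 closes to 1.72 Å at the saddle point. The angle C9-N13-C16 of compound Q moves from 125° through 128° in the transition state to 125°. N13-C16 of compound Q moves from 1.42 Å through 1.43 Å in the transition state to 1.42 Å. The board now holds a 19.7 kcal/mol barrier for compound Q and 17.8 kcal/mol for the reverse step of compound Q. The end of compound Q lies 1.9 kcal/mol above the start. Each molecule has one located transition state here, and others may exist. We set the two barriers side by side. The barrier of compound Q is 13.2 kcal/mol higher than that of compound P.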